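The groups on the reacting atoms can be read straight off `C[N+:2](=[CH2:1])[N-:3]C(=O)c1ccccc1.FC[C:9]#[CH:5]>>C[N:2]1[CH2:1][C:9](CF)=[CH:5][N:3]1C(=O)c1ccccc1`. N2 carries a methyl group and links the bare methylene carbon C1 to N3, which bears the benzoyl group. In the alkyne, C9 carries the fluoromethyl group and C5 is the terminal carbon with its hydrogen. C1-C9 and N3-C5 are the new bonds, C1-N2 drops to a single bond, and C5-C9 drops to a double bond. The product is a five-membered ring.

The step drawn here, read from left to right, is a 1,3-dipolar cycloaddition of an azomethine imine to an alkyne.

What should this step cost, and what should it release? From the structures, the forecaster reasoned that the unsubstituted methylene end should make the azomethine imine quite reactive. It thought the alkyne only weakly activated and that the fluoromethyl group would offer little help. The forecaster argued that the linear alkyne would have to bend and that its triple bond would be strong. For the energy of reaction, the forecaster reasoned that sigma bonds in place of pi bonds should put the product below the reactants. It expected the loss of the charge-separated stabilization to offset part of this.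

How high is the barrier in the calculation? Energies are given in electronic energy at ωB97M-V/def2-TZVP//B3LYP-D3(BJ)/def2-SVP in the gas phase and a barrier is counted from the separated molecules, unless something else is named. The calculation finds a 7.0 kcal/mol barrier at ωB97M-V/def2-TZVP//B3LYP-D3(BJ)/def2-SVP in the gas phase, in electronic energy, above the separated molecules. The blind forecast of 14.0 kcal/mol for the barrier in electronic energy above the separated molecules at ωB97M-V/def2-TZVP//B3LYP-D3(BJ)/def2-SVP in the gas phase proved 7.0 kcal/mol too high.

What does the barrier become in the other kinds of energy? Adding the zero-point energy brings an 8.0 kcal/mol barrier at ωB97M-V/def2-TZVP//B3LYP-D3(BJ)/def2-SVP in the gas phase, in electronic energy with zero-point energy, above the separated molecules. Enthalpy yields a 7.6 kcal/mol barrier at ωB97M-V/def2-TZVP//B3LYP-D3(BJ)/def2-SVP in the gas phase, in enthalpy, above the separated molecules. The activation quantity that a rate answers to is the work of bringing the reactants to the saddle point at a given temperature, with thermal motion counted in. The harmonic treatment gives a 20.3 kcal/mol barrier at ωB97M-V/def2-TZVP//B3LYP-D3(BJ)/def2-SVP in the gas phase, in free energy (harmonic, 1 atm), above the separated molecules. The low modes after Grimme give a 21.2 kcal/mol barrier at ωB97M-V/def2-TZVP//B3LYP-D3(BJ)/def2-SVP in the gas phase, in free energy (low modes after Grimme, 1 atm), above the separated molecules. The other standard state gives an 18.4 kcal/mol barrier at ωB97M-V/def2-TZVP//B3LYP-D3(BJ)/def2-SVP in the gas phase, in free energy (harmonic, 1 M), above the separated molecules and a 19.3 kcal/mol barrier at ωB97M-V/def2-TZVP//B3LYP-D3(BJ)/def2-SVP in the gas phase, in free energy (low modes after Grimme, 1 M), above the separated molecules.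

Where does the count start? Each barrier so far starts from the separated molecules. The two partners also form a complex, the minimum at the reactant end of the path. Counted from that complex, the saddle point stands at a 13.9 kcal/mol barrier at ωB97M-V/def2-TZVP//B3LYP-D3(BJ)/def2-SVP in the gas phase, in electronic energy, above the complex of the two partners. From the complex, the free-energy counterpart is a 15.3 kcal/mol barrier at ωB97M-V/def2-TZVP//B3LYP-D3(BJ)/def2-SVP in the gas phase, in free energy (low modes after Grimme, 1 M), above the complex of the two partners.

Where does the step lead? The reaction has a -63.0 kcal/mol reaction energy at ωB97M-V/def2-TZVP//B3LYP-D3(BJ)/def2-SVP in the gas phase, in electronic energy, between the separate, relaxed molecules of the two sides. The blind forecast of -47.0 kcal/mol for the reaction energy in electronic energy between the separate, relaxed molecules of the two sides at ωB97M-V/def2-TZVP//B3LYP-D3(BJ)/def2-SVP in the gas phase proved 16.0 kcal/mol too high. Its path has a -53.9 kcal/mol reaction energy at ωB97M-V/def2-TZVP//B3LYP-D3(BJ)/def2-SVP in the gas phase, in electronic energy, between the minima at the two ends of the path. That path also shows a -52.5 kcal/mol reaction energy at B3LYP-D3(BJ)/def2-SVP in the gas phase, in electronic energy, between the minima at the two ends of the path.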